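Start with what the drawing shows. The furan `Cl[c:4]1o[cH:5][cH:9][cH:8]1` carries a chlorine on C4, next to the ring oxygen, while C5 on the other side of that oxygen carries a hydrogen. The quinone `O=C1C=CC(=O)[CH:7]=[C:6]1Cl` has a chlorine on C6 and a hydrogen on C7, and each of these two carbons sits next to a carbonyl group. The new bonds are C4-C7 and C5-C6. Inside the furan, C4-C8 and C9-C5 each drop to a single bond, C8-C9 rises to a double bond, and C7-C6 drops to a single bond. The reacting atoms make a ring of six at the transition state, which is endo, and the adduct is `O=C1C=CC(=O)[C@]2(Cl)[C@@H]3C=C[C@@](Cl)(O3)[C@H]12`.

Before any numbers, the structure-only estimate. The forecaster reasoned that the chlorine on C4 should make the furan a somewhat poorer partner. It reasoned that C4 and C6 both end up as carbons without hydrogen, so that both new bonds would be harder to close. The forecaster thought that the chlorine on C6 would also take some edge off the quinone double bond, while the two carbonyl groups should keep the addition within reach. For the reaction energy the forecaster argued that the furan gives up its cyclic stabilisation, and it expected the oxygen-bridged adduct with two chlorinated carbons to pay for that as well.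

Convention for these notes: energies are given in electronic energy at ωB97M-V/def2-TZVP//B3LYP-D3(BJ)/def2-SVP in the gas phase, unless something else is named, and a barrier is counted from the separated molecules. For the saddle point the calculation gives a barrier of 17.0 kcal/mol in electronic energy above the separated molecules at ωB97M-V/def2-TZVP//B3LYP-D3(BJ)/def2-SVP in the gas phase. On the height of that climb, the blind forecast of 16.5 kcal/mol for the barrier in electronic energy above the separated molecules at ωB97M-V/def2-TZVP//B3LYP-D3(BJ)/def2-SVP in the gas phase was 0.5 kcal/mol too low, which counts as a hit. The blind forecast of -9.0 kcal/mol for the reaction energy in electronic energy between the separate, relaxed molecules of the two sides at ωB97M-V/def2-TZVP//B3LYP-D3(BJ)/def2-SVP in the gas phase was 2.7 kcal/mol too high.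

Now the starting point of the count. With the same saddle point I get a barrier of 24.4 kcal/mol in electronic energy above the complex of the two partners at ωB97M-V/def2-TZVP//B3LYP-D3(BJ)/def2-SVP in the gas phase. At the level of the geometry itself, counted from the complex of the two partners the barrier in electronic energy at B3LYP-D3(BJ)/def2-SVP in the gas phase is 10.2 kcal/mol higher than counted from the separated molecules. One caution: in a basis of this size each partner borrows the other's basis functions once the two are close, which lowers the complex and the transition state by a few kcal/mol against the separated molecules (basis-set superposition).

Next, the level of theory on fixed geometries: with the saddle point and the minima on both sides kept as optimised at B3LYP-D3(BJ)/def2-SVP, the barrier in electronic energy above the separated molecules in the gas phase comes to 14.9 kcal/mol at B3LYP-D3(BJ)/def2-SVP, 26.6 kcal/mol at B3LYP/6-31G(d), 19.6 kcal/mol at B3LYP-D3(BJ)/def2-TZVP, 16.4 kcal/mol at ωB97X-D/def2-SVP and 17.0 kcal/mol at ωB97M-V/def2-TZVP. Against the geometry's own level, going from B3LYP-D3(BJ)/def2-SVP to B3LYP/6-31G(d)//B3LYP-D3(BJ)/def2-SVP, in electronic energy in the gas phase, raises the barrier, counted from the separated molecules, by 11.7 kcal/mol. Keeping the functional and changing the basis, going from B3LYP-D3(BJ)/def2-SVP to B3LYP-D3(BJ)/def2-TZVP//B3LYP-D3(BJ)/def2-SVP, in electronic energy in the gas phase, raises the barrier, counted from the separated molecules, by 4.6 kcal/mol.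

The medium comes at the end of the notes. For acetonitrile, going from the gas phase to the SMD (solvation model based on density) continuum model of acetonitrile at B3LYP-D3(BJ)/def2-SVP, in electronic energy, lowers the barrier, counted from the separated molecules, by 1.1 kcal/mol. For toluene, going from the gas phase to the SMD (solvation model based on density) continuum model of toluene at B3LYP-D3(BJ)/def2-SVP, in electronic energy, moves the barrier, counted from the separated molecules, by 0.3 kcal/mol, which counts as about the same.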